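Take this step and begin with the bonds: in `C[Si](C)(C)C[C@@H:1]1[CH:4]=[CH:3][CH2:9][O:6][S@:7]1=O>>C[Si](C)(C)C/[CH:1]=[CH:4]\[CH:3]=[CH2:9].O=[S:7]=[O:6]`, two bonds have to break, C1-S7 and C9-O6. The step drawn here, read from left to right, is a retro-hetero-Diels-Alder loss of sulfur dioxide from a sultine to a diene.

Now read the left side with me. The reactant `C[Si](C)(C)C[C@@H:1]1[CH:4]=[CH:3][CH2:9][O:6][S@:7]1=O` is a six-membered ring. Walk round it atom by atom: C1, C4, C3, C9, O6, S7, then back to C1. C1 carries one hydrogen and the trimethylsilylmethyl group. C4 and C3 share the carbon-carbon double bond of the ring. C9 is a methylene carbon, and O6 stands between C9 and S7. S7 carries a second oxygen outside the ring, and that oxygen stays on sulfur.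

On the right of the arrow you find two molecules. The chain C1, C4, C3, C9 is the diene `[CH2:9]=[CH:3]/[CH:4]=[CH:1]\C[Si](C)(C)C`, and S7 with O6 and the second oxygen is sulfur dioxide, `O=[S:7]=[O:6]`. Now compare the two sides of the drawing, bond by bond. C1-C4 rises to a double bond. C3-C9 rises to a double bond. C4-C3 drops to a single bond. O6-S7 rises to a double bond.

You have the structures, so let us walk the path. For the numbers from here on, the level is B3LYP-D3(BJ)/def2-SVP in the gas phase and the energies are given in electronic energy, unless something else is named; a barrier is counted from the minimum at the reactant end of the path. For the bonds, the bond orders are of Wiberg's kind, in the IAO basis. The path has a single stage.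

Where does the transition state lie? The transition state comes at 49% of the stretch of the path in which the bonds change. At the transition state the reacting atoms form a ring of six atoms, endo in shape. Put your eye on C1-S7 and C9-O6 at that point: 49% into the stretch of the path in which the bonds change, the electronic energy at B3LYP-D3(BJ)/def2-SVP in the gas phase stands at 23.1 kcal/mol above the minimum at the reactant end of the path; C1-S7 is 2.33 Å long (bond order 0.38), C9-O6 is 1.91 Å long (0.45).

How high is the climb? It comes out as a 23.1 kcal/mol barrier in electronic energy above the minimum at the reactant end of the path at B3LYP-D3(BJ)/def2-SVP in the gas phase. Beside that barrier stands a 28.5 kcal/mol barrier in electronic energy above the minimum at the reactant end of the path at ωB97M-V/def2-TZVP//B3LYP-D3(BJ)/def2-SVP in the gas phase.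

How far have the bond changes come at the transition state? Judged by how far the bond changes have come at the transition state, 54% on average (under 40% early, over 60% late), the transition state is central; the per cent of the stretch says where it lies on the way, which is another measure.

Go on along the path and keep your eye on the same two bonds, C1-S7 and C9-O6: 74% into the stretch of the path in which the bonds change, the electronic energy at B3LYP-D3(BJ)/def2-SVP in the gas phase stands at 17.1 kcal/mol above the minimum at the reactant end of the path; C1-S7 is 2.53 Å long (bond order 0.16), C9-O6 is 2.29 Å long (0.13). The point at 74% of that stretch is not the path's end: its energy stands 9.4 kcal/mol above the minimum at the product end of the path. The step carries a 7.7 kcal/mol reaction energy in electronic energy between the minima at the two ends of the path at B3LYP-D3(BJ)/def2-SVP in the gas phase.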